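Which bonds have to be made and broken in `CC[C:1]#[N+:9][CH2-:6].C[C:7](C)=[CH:4]C(=O)C(F)(F)F>>CC[C:1]1=[N:9][CH2:6][C:7](C)(C)[C@@H:4]1C(=O)C(F)(F)F`, and what stands at the reacting atoms on each side?

As drawn, from left to right, this step is a 1,3-dipolar cycloaddition of a nitrile ylide to an alkene.

The bonds to be made are C1-C4 and C6-C7, two new carbon-carbon bonds, and no bond breaks outright. C4-C7, drawn double in the alkene, drops to a single bond. The carbon-nitrogen triple bond of the ylide stands as a double bond on the product side.

On the left, `[CH2-:6][N+:9]#[C:1]CC` is the nitrile ylide, a chain of three reacting atoms, C1, N9 and C6. N9 carries the formal positive charge, and C6, a methylene end, carries the formal negative charge. C1 bears an ethyl group.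

Its partner `C[C:7](C)=[CH:4]C(=O)C(F)(F)F` is the alkene, with C4 and C7 as the two carbons of its double bond. C7 bears two methyl groups. C4 bears one hydrogen and a carbonyl group, and the carbonyl carbon in turn bears a trifluoromethyl group.

On the right stands one molecule, `CC[C:1]1=[N:9][CH2:6][C:7](C)(C)[C@@H:4]1C(=O)C(F)(F)F`, with no formal charges. Its five-membered ring holds four carbons and one nitrogen, in the sequence C1, N9, C6, C7, C4. The ethyl-bearing C1 is bonded to the hydrogen-bearing C4, and the methylene carbon C6 is bonded to the dimethyl-substituted C7. C4 is a stereocentre, drawn as one configuration.

Both reaction energies are differences between the separate, relaxed molecules of the two sides, product side less reactant side; in this class two molecules become one; a single level serves throughout, B3LYP-D3(BJ)/def2-SVP in the gas phase, for geometries and harmonic frequencies too. This step has an electronic reaction energy of -65.3 kcal/mol; with zero-point energy it stands at -59.6 kcal/mol: a correction of +5.7 kcal/mol. Zero-point energy is what vibrations hold even at absolute zero; two molecules end as one, so free motion has turned into further vibrations, and the product side holds more zero-point energy. Over 22,029 computed steps of every class in which two molecules become one (up to 28 non-hydrogen atoms), the median correction is +4.5 kcal/mol, four in five from +3.4 kcal/mol to +5.6 kcal/mol; so a step of no known class is estimated by its electronic reaction energy plus 4.5 kcal/mol, with 1.1 kcal/mol as the margin. That count is mostly of cycloadditions, though, and a whole class of any kind can lie outside its margin. The 262 steps counted for this class have their median correction at +6.1 kcal/mol, and four in five of the corrections lie between +5.6 kcal/mol and +6.6 kcal/mol; this step's own correction lies inside that range. The finer rule puts the reaction energy with zero-point energy of a further step of the class at its electronic reaction energy plus 6.1 kcal/mol, margin 0.5 kcal/mol, that range's farthest reach from its median; the margins told here describe the correction's spread, not the reaction energy's accuracy. Worked on this step, the rule by the count of molecules gives -60.8 kcal/mol; computed: -59.6 kcal/mol; 1.2 kcal/mol apart, outside the count's margin of 1.1 kcal/mol. By the class's median, -65.3 kcal/mol plus 6.1 kcal/mol, the estimate for this step is -59.2 kcal/mol: a gap of 0.4 kcal/mol to the computed -59.6 kcal/mol, inside the class's margin of 0.5 kcal/mol; on this step the class's rule is the closer of the two. On the same geometries the more reliable ωB97M-V/def2-TZVP gives this step an electronic reaction energy of -72.8 kcal/mol.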